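The bonds to be made in `[CH:1]#[N+:2][CH2-:8].N#CC[CH:5]=[CH2:3]>>N#CC[C@@H:5]1[CH2:8][N:2]=[CH:1][CH2:3]1` are C1-C3 and C8-C5, both between carbon atoms. C3-C5 drops to a single bond, and C1-N2 drops from a triple to a double bond. The molecule `[CH:1]#[N+:2][CH2-:8]` brings C1 and C8, joined through N2, while the alkene `[CH2:3]=[CH:5]CC#N` brings C3 and C5. The product `N#CC[C@H]1CC=NC1` holds a five-membered ring. The second reaction is drawn alike, `[CH:1]#[N+:2][CH2-:8].CNC(=O)[CH:5]=[CH2:3]>>CNC(=O)[C@H:5]1[CH2:8][N:2]=[CH:1][CH2:3]1`, with `[CH2:3]=[CH:5]C(=O)NC` as the alkene: the cyanomethyl group on C5 is exchanged for a methylcarbamoyl group, and nothing else differs. The change sits directly on an atom that receives a new bond, C5, one end of C8-C5, whereas C3, which receives C1-C3, carries two hydrogens in both members. How far does the barrier move with this exchange? Does the effect show up at C8-C5, the bond at the substituted carbon, and does it reach C1-C3, at the other end of the alkene? What happens to the charges on the two alkene carbons?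

The energies here follow one convention: energies are given in electronic energy at ωB97M-V/def2-TZVP//B3LYP-D3(BJ)/def2-SVP in the gas phase and a barrier is counted from the separated molecules, unless something else is named. In the calculation, from the cyanomethyl member to the methylcarbamoyl member the barrier in electronic energy above the separated molecules at ωB97M-V/def2-TZVP//B3LYP-D3(BJ)/def2-SVP in the gas phase goes down by 4.5 kcal/mol, from 5.9 kcal/mol to 1.4 kcal/mol. For comparison, the calculation also finds that the barrier in electronic energy above the separated molecules at B3LYP-D3(BJ)/def2-SVP in the gas phase for the methylcarbamoyl member, -1.0 kcal/mol, is lower than that for the cyanomethyl member, 3.2 kcal/mol.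

A look inside each transition state needs one more convention: the bond orders are of Wiberg's kind, in the IAO basis and the charges are IAO charges, at B3LYP-D3(BJ)/def2-SVP. The group stands on C5, and the bond at that atom is C8-C5. Across the pair, C8-C5 at the transition state of the cyanomethyl member, 2.53 Å, is shorter than that bond at the transition state of the methylcarbamoyl member, 2.68 Å. At the unsubstituted end of the alkene the forming bond is C1-C3. There, C1-C3 at the transition state of the cyanomethyl member, 2.35 Å, is longer than that bond at the transition state of the methylcarbamoyl member, 2.30 Å. Each member also has its two distances to compare. Within the cyanomethyl member, C8-C5 at the transition state of the cyanomethyl member, 2.53 Å, is longer than C1-C3, 2.35 Å, and at the transition state of the cyanomethyl member, C1-C3 and C8-C5 are about equally far along. Within the methylcarbamoyl member, C1-C3 at the transition state of the methylcarbamoyl member, 2.30 Å, is shorter than C8-C5, 2.68 Å. On the path as a whole, the transition state is early in both members.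

Charge at the alkene carbons is the next point. At C5, the carbon that bears the group, the charge on C5 at the transition state of the cyanomethyl member, -0.18 e, is more positive than that at the transition state of the methylcarbamoyl member, -0.25 e. At C3, the charge on C3 at the transition state of the methylcarbamoyl member, -0.24 e, is more positive than that at the transition state of the cyanomethyl member, -0.29 e. Elsewhere among the reacting atoms, the two members are about the same in the charge on C1 and the charge on C8, all at the transition state. At the end of the step, the reaction energy in electronic energy between the separate, relaxed molecules of the two sides at ωB97M-V/def2-TZVP//B3LYP-D3(BJ)/def2-SVP in the gas phase for the cyanomethyl member, -76.9 kcal/mol, and that for the methylcarbamoyl member, -76.7 kcal/mol, are about the same. Which distance at the transition state goes with the barrier in this pair? In this pair the lower barrier in electronic energy above the separated molecules at ωB97M-V/def2-TZVP//B3LYP-D3(BJ)/def2-SVP in the gas phase goes with the longer C8-C5 distance at the transition state.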